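Before trusting a number borrowed from other reactions, it helps to see what this one does. The imine `[H]/[N:9]=[CH:4]\C` meets the amide `C[C:1](N)=[O:7]`, and the product is `C[C@@:1]1(N)[O:7][C@@H:4](C)[NH:9]1`. Reading the drawings: C1-N9 forms, and O7-C4 forms. C1-O7 drops to a single bond, and C4-N9 drops to a single bond as well. The product ring as drawn has four atoms, namely C1, O7, C4 and N9. Which other reactions change the same bonds, and by what are they counted as one class?

The members of the class share this much: C1-N9 and O7-C4 form, and C1-O7 and C4-N9 change their bond order, from two reactant molecules, in the RGD1 data set, computed anew at B3LYP-D3(BJ)/def2-SVP. Nothing else is shared by rule. The numbers of the class are counted over the 34 reactions of this class from the RGD1 data set that we have computed anew, each with a path of our own that joins its two ends.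

A class is useful to a sceptic only if its estimates have been tested on itself. How close does the card come when it is asked about its own entries? The test returns a mean absolute error of 10.0 kcal/mol for the card's own estimate of the barrier in electronic energy (the median of the other members), each member left out in turn. As a count of close hits, for 18% of the members the left-out estimate lies within two kcal/mol of the calculated barrier. That is the trust with which the next numbers are to be read.

What do these energies refer to? For what comes next, barriers are counted from the complex of the two partners; unless something else is named they are given in electronic energy, in the gas phase, at ωB97M-V/def2-TZVP//B3LYP-D3(BJ)/def2-SVP.

Where does the class lie? Its middle is a median barrier of the class of 41.6 kcal/mol in electronic energy above the complex of the two partners. Toward the bottom of the spread stands a 10th-percentile barrier of the class of 26.3 kcal/mol. On the side of the products, the card holds a median reaction energy of the class of 15.1 kcal/mol in electronic energy. The median is the anchor; it is not this reaction's barrier.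

What does the card say for the imine and the amide of this case, and how did that turn out? Here the class card's estimate of 41.2 kcal/mol for the barrier in electronic energy above the complex of the two partners at ωB97M-V/def2-TZVP//B3LYP-D3(BJ)/def2-SVP in the gas phase, made without this reaction, came out 11.2 kcal/mol too low.

What is the case's own value, then? For this pair of molecules the computed path has a barrier of 52.4 kcal/mol in electronic energy above the complex of the two partners at ωB97M-V/def2-TZVP//B3LYP-D3(BJ)/def2-SVP in the gas phase. Between its ends lies a reaction energy of 15.0 kcal/mol in electronic energy between the minima at the two ends of the path at ωB97M-V/def2-TZVP//B3LYP-D3(BJ)/def2-SVP in the gas phase. Where along the path does the saddle point stand? By the calculation, the transition state is central.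

The geometry remains. The reacting atoms form a ring of four atoms at the saddle point, and the two forming bonds are its open sides. How wide is the range of the oxygen-carbon contact in the class? It runs from a 10th-percentile O7-C4 length of 1.61 Å at the transition states of the class to a 90th-percentile O7-C4 length of 2.16 Å. What did the card offer for this reaction's two contacts? For the one, the class card's estimate of 1.94 Å for C1-N9 at the transition state, made without this reaction, came out 0.07 Å too short. For the other, the class card's estimate of 1.84 Å for O7-C4 at the transition state, made without this reaction, came out 0.05 Å too long. The optimised saddle point itself has 2.01 Å for C1-N9 and 1.79 Å for O7-C4 at the transition state.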